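On seeing the structures, the forecaster thought of a fragmentation in which all the bonding changes would happen within a single step. The reaction as drawn is `[H]/N=[C:1](\O[CH:6]=[C:2](C)[CH3:8])[C:3](N)=O>>[H]/N=[C:1]1\O[CH:6]1[C:2](C)=[CH2:8].N[CH:3]=O`. In the reactant `[H]/N=[C:1](\O[CH:6]=[C:2](C)[CH3:8])[C:3](N)=O`, C1 carries an imino nitrogen, an oxygen and the carboxamide carbon C3. The oxygen is bonded to C6, C6 is double-bonded to C2, and C2 bears two methyl groups, one of which is C8 with its hydrogen H8. On the product side stand two molecules, `[H]/N=[C:1]1\O[CH:6]1[C:2](C)=[CH2:8]` and `N[CH:3]=O`. Between the two pictures, C1-C3 breaks and C8-H8 breaks, while C3-H8 forms and C1-C6 forms. The new C1-C6 bond closes a ring of three atoms, made of C1, the oxygen and C6. C2-C6 drops to a single bond and C8-C2 rises to a double bond. The reacting atoms C1, C3, H8, C8, C2 and C6 form a ring of six atoms at the saddle point.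

The forecaster mistook the methyl group, which is allylic, for an unactivated one, and reasoned that moving a hydrogen from it to a carbonyl carbon would be demanding. It reasoned that the methyl hydrogen would not be acidic, and that the carboxamide carbon would be a weak electrophile once the neighbouring amino group donated into it. The forecaster judged the small oxygen-containing ring with its imine to be a costly unit, so that the product should lie well above the reactant. The forecaster thought that the two nitrogen groups would give little support to developing charges, and that the lost conjugation between the enol ether and the imidate would go uncompensated. From these points it expected a barrier above that of ordinary pericyclic hydrogen transfers. The forecaster inferred from the high-lying product that the transition state should look like the product. It therefore expected C1-C6 to be substantially formed and C3-H8 to be close to its final length.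

The geometry comes before the energies. The saddle point shows C3-H8 at 1.42 Å and C1-C6 at 1.66 Å and C8-H8 at 1.30 Å and C1-C3 at 2.18 Å at the transition state. To judge how much of each bond is present there, a convention is needed: charges are IAO charges and bond orders are Wiberg bond orders in the IAO basis, at B3LYP-D3(BJ)/def2-SVP on the data set's geometries. For the two forming bonds, the bond order of C3-H8 at the transition state, 0.38, is smaller than that of C1-C6, 0.64. C3-H8 is less fully formed than the qualitative guess of a bond close to its final length implied. For the two breaking bonds, the bond order of C8-H8 at the transition state, 0.50, is larger than that of C1-C3, 0.30. The two bonds to the migrating hydrogen can be set side by side: C8-H8 and C3-H8 are about equally far along at the transition state. The carbon skeleton between C8 and C6 has C8-C2 with a bond order of 1.32 at the transition state and C2-C6 with a bond order of 1.32. Over the whole set, on average the four forming and breaking bonds stand at 56% of their change in bond order. The hydrogen itself appears as H8 with a charge of 0.14 e, between C8 with a charge of -0.34 e and C3 with a charge of 0.33 e.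

The question of height needs its own convention: what follows is electronic energy at B3LYP-D3/TZVP in the gas phase wherever nothing else is named, with each barrier counted from the reactant as the data set optimised it on its own. The RGD1 data set gives the energies, at B3LYP-D3/TZVP; ours, on the set's geometries, are the bond orders and charges, at B3LYP-D3(BJ)/def2-SVP; the set assigned the saddle point to this reaction with a trained classifier, and it reports no path followed from it at a DFT level. For the forward direction the calculation gives a 101.0 kcal/mol barrier in electronic energy at B3LYP-D3/TZVP in the gas phase (above the reactant as the data set optimised it on its own). For the balance between the two sides it gives a 39.8 kcal/mol reaction energy in electronic energy at B3LYP-D3/TZVP in the gas phase (between the molecules of the two sides, each as the data set optimised it on its own). The way back from the two products has a 61.2 kcal/mol reverse barrier in electronic energy at B3LYP-D3/TZVP in the gas phase (above the separate products, each as the data set optimised it on its own).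

The verdicts can now be taken item by item. On the barrier: the blind forecast of 70.0 kcal/mol for the barrier in electronic energy at B3LYP-D3/TZVP in the gas phase (above the reactant as the data set optimised it on its own) lies 31.0 kcal/mol under the calculated value. On the bond to the migrating hydrogen: the blind forecast of 1.40 Å for C3-H8 at the transition state is 0.02 Å shorter than the calculated value and counts as a hit. On the ring-closing bond: the forecast of 1.90 Å for C1-C6 is 0.24 Å longer than the calculated value. On the position of the saddle point: the blind forecast that the transition state would be late does not hold: this is a central transition state.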